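Start with what you can read off the drawings, before any number. The isobutyl member is `C[N:1]=[N+:4]=[N-:9].CC(C)C[C:2]#[CH:3]>>CC(C)C[c:2]1[n:9][n:4][n:1](C)[cH:3]1`, and the oxazol-2-yl member is `C[N:1]=[N+:4]=[N-:9].c1coc([C:2]#[CH:3])n1>>C[n:1]1[n:4][n:9][c:2](-c2ncco2)[cH:3]1`. What sits on the reacting atoms? In both reactions you find the methyl group on N1 of the azide, a hydrogen on C3 of the alkyne, and the varied group on C2. That group is the one change, and it stands directly on an atom of a forming bond, with C3 next door. Two bonds form, N1-C3 and N9-C2, and a ring of five atoms closes in the product.

What would that group do to the barrier? The forecaster reasoned that the isobutyl group would offer no conjugation with the triple bond. It expected that alkyne to behave as an unactivated one. The forecaster judged the oxazol-2-yl ring to be a conjugating and electron-withdrawing group on C2. It reasoned that the ring would pull down the empty orbital of the alkyne and would spread out the partial charge at C2. The forecaster concluded that the oxazol-2-yl member would have the lower barrier, and it guessed a figure for the gap.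

Energies are given in electronic energy at ωB97M-V/def2-TZVP//B3LYP-D3(BJ)/def2-SVP in the gas phase and a barrier is counted from the separated molecules, unless something else is named. The blind forecast that the oxazol-2-yl member would have the lower barrier holds: the barrier in electronic energy above the separated molecules at ωB97M-V/def2-TZVP//B3LYP-D3(BJ)/def2-SVP in the gas phase for the oxazol-2-yl member, 18.5 kcal/mol, is lower than that for the isobutyl member, 20.4 kcal/mol. On the size of the gap, the blind forecast of 2.5 kcal/mol for the gap by which the oxazol-2-yl member would lie below the other, both barriers taken in electronic energy above the separated molecules at ωB97M-V/def2-TZVP//B3LYP-D3(BJ)/def2-SVP in the gas phase, came out 0.6 kcal/mol too large, which counts as a hit. Set the two members side by side and the barrier in electronic energy above the separated molecules at ωB97M-V/def2-TZVP//B3LYP-D3(BJ)/def2-SVP in the gas phase of the isobutyl member lies 1.9 kcal/mol above that of the oxazol-2-yl member.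

Now turn to the two transition states, and keep the drawn change in mind. Bond orders are Wiberg bond orders in the IAO basis and charges are IAO charges, at B3LYP-D3(BJ)/def2-SVP. The group stands on C2. The next bond for you to ask about is N9-C2. Here N9-C2 at the transition state of the isobutyl member, 2.20 Å, is shorter than that bond at the transition state of the oxazol-2-yl member, 2.30 Å. What about the bond at the other alkyne carbon? You go to N1-C3, where N1-C3 at the transition state of the oxazol-2-yl member, 2.12 Å, is shorter than that bond at the transition state of the isobutyl member, 2.18 Å. Now compare within each member. N1-C3 at the transition state of the oxazol-2-yl member, 2.12 Å, is shorter than N9-C2, 2.30 Å, while N1-C3 at the transition state of the isobutyl member, 2.18 Å, and N9-C2, 2.20 Å, are about the same. How far has each bond come? N1-C3 and N9-C2 are about equally far along at the transition state of the oxazol-2-yl member, and N1-C3 and N9-C2 are about equally far along at the transition state of the isobutyl member. As for the place on the path, the transition state is early in both members.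

Where does the step end? For the two products, the reaction energy in electronic energy between the separate, relaxed molecules of the two sides at ωB97M-V/def2-TZVP//B3LYP-D3(BJ)/def2-SVP in the gas phase for the isobutyl member, -75.1 kcal/mol, is higher than that for the oxazol-2-yl member, -79.3 kcal/mol.

Now take the charges, atom by atom, beginning with the azide nitrogens you have just followed. The charge on N1 at the transition state of the oxazol-2-yl member, -0.19 e, and that at the transition state of the isobutyl member, -0.20 e, are about the same, and the charge on N9 at the transition state of the oxazol-2-yl member, -0.14 e, is more positive than that at the transition state of the isobutyl member, -0.18 e. Then come the alkyne carbons, starting at the atom that carries the group. The charge on C2 at the transition state of the isobutyl member, -0.04 e, is more positive than that at the transition state of the oxazol-2-yl member, -0.09 e. That leaves C3, the carbon with the hydrogen. The charge on C3 at the transition state of the oxazol-2-yl member, -0.16 e, is more positive than that at the transition state of the isobutyl member, -0.21 e. Does the charge on C3 at the transition state go along with the barrier?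

In this pair the lower barrier in electronic energy above the separated molecules at ωB97M-V/def2-TZVP//B3LYP-D3(BJ)/def2-SVP in the gas phase goes with the less negative charge on C3 at the transition state.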